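`CC[C:8]1=[CH:3][S:4][C:2](C)(C)[CH:9]=[CH:7]1>>CC/[C:8]([CH:3]=[S:4])=[CH:7]/[CH:9]=[C:2](C)C`

`CCC(=O)[C:8]1=[CH:3][S:4][C:2](C)(C)[CH:9]=[CH:7]1>>CCC(=O)/[C:8]([CH:3]=[S:4])=[CH:7]/[CH:9]=[C:2](C)C`

One class holds both reactions shown: taken from left to right as drawn, either one is a six-electron ring opening of a 2H-thiopyran, in which the bond from sulfur to the saturated ring carbon breaks, to an open-chain thiocarbonyl compound with a cis middle double bond.

The single difference between the two drawings is the group on C8: the ethyl member carries an ethyl group there, and the propanoyl member carries a propanoyl group, bonded through its carbonyl carbon. On the left-hand side of each reaction stands a six-membered ring of one sulfur and five carbons, with two methyl groups on the saturated ring carbon. On the right-hand side stands an open chain, with sulfur at one end and the carbon bearing those two methyl groups at the other. The drawn changes are the same for both members. S4-C2 breaks. S4-C3, C2-C9 and C7-C8 each rise to a double bond. C8-C3 and C9-C7 each drop to a single bond. The changed group stands directly on one of the atoms whose bonds change, on each side. On the left-hand side C8 is a ring carbon with its double bond to C3 and its single bond to C7; on the right-hand side it is a chain carbon with its single bond to C3 and its double bond to C7. C3 stands between C8 and S4, and C7 and C9 stand between C8 and C2.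

A reaction energy is, for both members, the difference between the reactant and the product, each at its lowest located minimum, left-hand side subtracted from right-hand side; reactants and products keep their gas-phase structures, and the solvent model is applied to these in a single-point calculation; a difference of 1.0 kcal/mol or less is too close to call; above that, the lower reaction energy is the more negative or less positive one; what is compared throughout is the electronic reaction energy at B3LYP-D3(BJ)/def2-SVP.

The ethyl member's reaction energy in the gas phase amounts to 10.5 kcal/mol, the propanoyl member's to 15.3 kcal/mol; the difference comes to 4.8 kcal/mol, and the lower value belongs to the ethyl member.

In a conductor-like polarizable continuum model of toluene the reaction energy of the ethyl member is 9.6 kcal/mol and that of the propanoyl member 14.6 kcal/mol; the ethyl member's reaction energy is the lower of the two, by 5.0 kcal/mol.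

The difference, the propanoyl member's reaction energy less the ethyl member's, is itself a reaction energy: that of a formal exchange, the propanoyl member's reaction run forwards and the ethyl member's run backwards.

The ethyl member's reaction energy shifts by -0.9 kcal/mol between the gas phase and the conductor-like model of toluene; the propanoyl member's shifts by -0.7 kcal/mol; the difference reads +4.8 kcal/mol in the gas phase and +5.0 kcal/mol in the conductor-like model of toluene and so changes by 0.2 kcal/mol.

From 205 reactions of this class 222 pairs were formed and counted: by size, reaction energies shift by 0.7 kcal/mol in the median and differences change by 0.3 kcal/mol; eight in ten differences change by no more than 0.6 kcal/mol; ranking is possible in the gas phase for 181 pairs: in the conductor-like model of toluene the ranking comes out the same in 177, opposite in none, too close to call in 4; this pair is part of that count.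

On a further pair from this class, take the difference in the conductor-like model of toluene to be its value in the gas phase: within 0.6 kcal/mol of that value eight times out of ten; the lower member stays the lower in 177 of 181 pairs that can be ranked; one reaction energy alone shifts by 0.7 kcal/mol in the median, at least double the 0.3 kcal/mol of a difference; the counts compare one setting with the other and give no verdict on the continuum model.

This pair's own difference changes by 0.2 kcal/mol between the two settings, within the rule's 0.6 kcal/mol; in the gas phase as in the conductor-like model of toluene, the lower reaction energy belongs to the ethyl member.

How often such an estimate holds was counted on some computed cases of the class; for further cases it may hold less often.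

With the geometries unchanged, a better level, ωB97M-V/def2-TZVP, gives gas-phase reaction energies of +17.5 kcal/mol for the ethyl member and +22.1 kcal/mol for the propanoyl member.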